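`C1CO[B:2]([CH2:5][CH:6]=[CH2:1])O1.CCC[CH:3]=[O:4]`

What stays the same? Both reactions use the boron compound `[CH2:1]=[CH:6][CH2:5][B:2]1OCCO1`, with B2 in a five-membered ring between two oxygens and bearing the chain C5, C6, C1. In both, C1-C3 and B2-O4 form while C5-B2 breaks, all in the same step. C6-C5 rises to a double bond, while C1-C6 and O4-C3 each drop to a single bond.

What differs is the group on C3: propyl in `CCC[CH:3]=[O:4]`, difluoromethyl in `[O:4]=[CH:3]C(F)F`. C3 gains a bond, so the change sits directly on a reacting atom. Two things have to be known: what happens to the barrier, and which bonds of the transition state differ between the members.

A claim about a barrier needs a stated convention: energies are given in electronic energy at ωB97M-V/def2-TZVP//B3LYP-D3(BJ)/def2-SVP in the gas phase, unless something else is named, and a barrier is counted from the separated molecules. Each member's transition state is a boat; the chair paths are not compared here. What, then, does the group on C3 do to the barrier? Going from the difluoromethyl member to the propyl member raises the barrier in electronic energy above the separated molecules at ωB97M-V/def2-TZVP//B3LYP-D3(BJ)/def2-SVP in the gas phase by 2.9 kcal/mol, from 10.6 kcal/mol to 13.5 kcal/mol.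

A gap between two barriers leaves the structures unseen, and each transition state has to be examined bond by bond. The varied group stands on C3, and the bond to check is the new one at that atom. C1-C3 at the transition state of the difluoromethyl member, 2.37 Å, is longer than that bond at the transition state of the propyl member, 2.25 Å. O4 is the neighbour of C3, and it takes up boron. What happens at that contact? B2-O4 at the transition state of the propyl member, 1.53 Å, is shorter than that bond at the transition state of the difluoromethyl member, 1.61 Å. Then there is the bond that breaks. C5-B2 at the transition state of the propyl member, 1.77 Å, is longer than that bond at the transition state of the difluoromethyl member, 1.71 Å.

Lengths alone do not measure progress, and a scale for it is needed: bond orders are Wiberg bond orders in the IAO basis, at B3LYP-D3(BJ)/def2-SVP. How far have the bonds come overall? The mean share of their change in bond order that the three forming and breaking bonds have made at the transition state of the difluoromethyl member, 34%, is smaller than that at the transition state of the propyl member, 42%. Which bond stands furthest along within each member? At the transition state of the difluoromethyl member, B2-O4 is further along than C1-C3, and at the transition state of the difluoromethyl member, B2-O4 is further along than C5-B2. At the transition state of the propyl member, B2-O4 is further along than C1-C3, and at the transition state of the propyl member, B2-O4 is further along than C5-B2. Where does each saddle point stand on its path? The transition state of the difluoromethyl member is early, and the transition state of the propyl member is central. How evenly do the bonds change? The synchronicity at the transition state of the difluoromethyl member, 0.69, is smaller than that at the transition state of the propyl member, 0.75. And where does each step end? The reaction energy in electronic energy between the separate, relaxed molecules of the two sides at ωB97M-V/def2-TZVP//B3LYP-D3(BJ)/def2-SVP in the gas phase for the propyl member, -41.7 kcal/mol, is higher than that for the difluoromethyl member, -48.9 kcal/mol.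

Does the C5-B2 distance at the transition state go along with the barrier in this pair?

In this pair the lower barrier in electronic energy above the separated molecules at ωB97M-V/def2-TZVP//B3LYP-D3(BJ)/def2-SVP in the gas phase goes with the shorter C5-B2 distance at the transition state.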